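`CCO[CH2:8][C:9][Cl:3]`

H8-C9 has to be made and H8-C8 has to be broken, and you can read both off the reaction as drawn: `CCO[CH2:8][C:9][Cl:3]>>CCO/[CH:8]=[CH:9]\[Cl:3]`. The step drawn here, read from left to right, is a 1,2-shift of hydrogen in a singlet carbene.

Let us take the reactant, `CCO[CH2:8][C:9][Cl:3]`, atom by atom. What is C9? It is the carbene carbon, and as drawn it carries two substituents: the chlorine Cl3 and the neighbouring carbon C8. You will find no hydrogen on C9 in this structure. What does C8 carry? Four partners: C9, the oxygen of the ethoxy group, H8, and a second hydrogen that bears no label in the reaction. The ethoxy group is an oxygen joined to an ethyl group, and none of its bonds is on the list of changes in this step; it stays on C8 from left to right. Cl3 likewise stays on C9 in both drawings.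

Which atom gives up the hydrogen, and which atom takes it? H8 starts on C8 and ends on C9, so it passes between two atoms that are bonded to each other. How many bonds are drawn differently on the two sides? Three: H8-C8, H8-C9 and C8-C9.

What is new in the product, `CCO/[CH:8]=[CH:9]\[Cl:3]`? C8-C9 rises to a double bond. C8 now bears the ethoxy group and the unnamed hydrogen, and C9 bears Cl3 and the former H8. As drawn, the ethoxy group and Cl3 stand on the same side of that double bond.

Gas phase, electronic energies, barriers from the reactant at its lowest located minimum; the geometries come from B3LYP-D3(BJ)/def2-SVP. This step's barrier reads 5.0 kcal/mol at B3LYP-D3(BJ)/def2-SVP and 5.1 kcal/mol at ωB97M-V/def2-TZVP, a move by +0.1 kcal/mol. In its class, 117 steps computed alike, the same change comes to +0.8 kcal/mol in the median and to between -0.7 kcal/mol and +2.2 kcal/mol in eight of ten: this step lies inside that span. The barrier at B3LYP-D3(BJ)/def2-SVP with the class's median added came within 1.5 kcal/mol of the barrier at ωB97M-V/def2-TZVP in eight of ten or more of these steps: allow for as much on a next step of the class. This step's own sum, 5.8 kcal/mol, misses its barrier at ωB97M-V/def2-TZVP by 0.7 kcal/mol: within the allowance; taken as it is, the barrier at B3LYP-D3(BJ)/def2-SVP misses that at ωB97M-V/def2-TZVP by 0.1 kcal/mol; this step is itself among the 117 steps counted.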